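What the forecaster could see: the drawn structures, the bonds that change, the level, the medium, and what was being asked. What it could not see: any number from the calculation, whether energy, length or bond order. I start where it started, with the drawing: `COC(=O)C[C@:3]1(c2ccccc2)[CH2:5][C:2](=O)[O:7]1>>COC(=O)C[C:3](c1ccccc1)=[CH2:5].O=[C:2]=[O:7]`.

As drawn, from left to right, this step is a loss of carbon dioxide from a beta-lactone ([2+2] cycloreversion to an alkene).

Reading the left side first, the reactant holds a four-membered ring. The ring runs C3, C5, C2, O7 and back to C3. C3 carries the phenyl group and a methylene that leads on to the methyl ester. C5 is the ring methylene. C2 carries the carbonyl oxygen outside the ring, and O7 joins C2 to C3. On the right side, C3 and C5 are the alkene carbons, and C2 and O7 sit in carbon dioxide. Two bonds break: C5-C2 and C3-O7. C5-C3 gains double-bond character, and O7-C2 rises to a double bond.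

The forecaster reasoned that C3-O7 and C5-C2 would both stretch in one event with C3-O7 leading. It argued that the tertiary, benzylic character of C3 would support heterolytic stretching of that bond. The forecaster thought the carbon-carbon bond C5-C2 would stay shorter than C3-O7 at the transition state. Both bonds were expected to be clearly lengthened there.

For the height of the barrier, the forecaster expected help from the phenyl group. It reasoned that this group would delocalize the developing positive charge at C3 and conjugate with the forming double bond. The forecaster assumed the side-chain ester would be a remote spectator. It also expected the release of carbon dioxide to bring a large entropy gain, and that gain should trim the free-energy barrier below the enthalpic one. On the look of the transition state, it concluded that cleavage would be incomplete while the product double bonds would already be forming. That combination should give a central transition state. The forecaster concluded with one figure for the barrier and one length for each of the two breaking bonds.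

Now the calculation, bond by bond. What do the two breaking bonds look like in the ring as it stands? They start out as a C5-C2 distance of 1.52 Å at the reactant end of the path and a C3-O7 distance of 1.48 Å. Next comes a C5-C2 distance of 1.66 Å at the transition state, and the forecast of 1.90 Å for C5-C2 is 0.24 Å longer than the calculated value. The carbon-oxygen bond shows a C3-O7 distance of 2.31 Å. The forecast of 2.12 Å for C3-O7 is 0.19 Å shorter than the calculated value.

For bookkeeping from here on, by bond order is meant the Wiberg bond order in the IAO basis, by charge the IAO charge, at B3LYP-D3(BJ)/def2-SVP. The bond order of C3-O7 at the transition state, 0.14, is smaller than that of C5-C2, 0.72. The other two ring bonds carry a bond order of 1.15 for C5-C3 at the transition state and a bond order of 1.45 for O7-C2. How far has each breaking bond travelled? C5-C2 has covered 24% of the way to its product bond order, and C3-O7 has covered 85% of the way to its product bond order. On average the two breaking bonds stand at 54% of their change in bond order, and the calculation has a synchronicity of 0.45 at the transition state. The blind forecast that the transition state would be central holds: the transition state is central. Along the path C5-C2 lags behind C3-O7, and the path has a single stage.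

Which atoms carry the charge? O7 has a charge of -0.38 e on O7 at the reactant end of the path, then a charge of -0.56 e on O7 at the transition state. C2 has a charge of 0.53 e on C2 at the reactant end of the path, then a charge of 0.55 e on C2 at the transition state.

That leaves the energies. Barriers are counted from the minimum at the reactant end of the path; unless something else is named they are given in free energy (low modes after Grimme, 1 atm), in the gas phase, at ωB97M-V/def2-TZVP//B3LYP-D3(BJ)/def2-SVP. For the overall step the calculation has a -15.8 kcal/mol reaction energy in free energy (low modes after Grimme, 1 atm) between the minima at the two ends of the path at ωB97M-V/def2-TZVP//B3LYP-D3(BJ)/def2-SVP in the gas phase. On the medium, going from the gas phase to the SMD (solvation model based on density) continuum model of acetonitrile at B3LYP-D3(BJ)/def2-SVP, in electronic energy, lowers the barrier, counted from the reactant at its lowest located minimum, by 5.3 kcal/mol, and going from the gas phase to the SMD (solvation model based on density) continuum model of toluene at B3LYP-D3(BJ)/def2-SVP, in electronic energy, lowers the barrier, counted from the reactant at its lowest located minimum, by 2.2 kcal/mol.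

Last comes the barrier itself. Keeping the structures of the saddle point and of the minima on both sides as B3LYP-D3(BJ)/def2-SVP gave them, the barrier in free energy (low modes after Grimme, 1 atm) above the minimum at the reactant end of the path in the gas phase is 26.6 kcal/mol at B3LYP-D3(BJ)/def2-SVP, 28.4 kcal/mol at B3LYP/6-31G(d), 24.8 kcal/mol at B3LYP-D3(BJ)/def2-TZVP, 36.3 kcal/mol at ωB97X-D/def2-SVP and 35.7 kcal/mol at ωB97M-V/def2-TZVP. The blind forecast of 34.0 kcal/mol for the barrier in free energy (low modes after Grimme, 1 atm) above the minimum at the reactant end of the path at ωB97M-V/def2-TZVP//B3LYP-D3(BJ)/def2-SVP in the gas phase lies 1.7 kcal/mol under the calculated value and counts as a hit.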